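What actually happens to the azide in this molecule, atom by atom?

Let us begin with the drawing: `CC(C)(C)c1cc[c:7]([N:1]=[N+:3]=[N-:5])[n:8]n1>>CC(C)(C)c1cc[c:7]2[n:1][n:3][n:5][n:8]2n1`. The step drawn here, read from left to right, is an azide-tetrazole ring closure.

Look at the six-membered ring of the reactant. It holds four carbons and two nitrogens, and the two nitrogens are bonded to each other. C7 carries the azide chain, and N8 is the ring nitrogen bonded to C7. Read the chain outward from the ring: N1 is the atom on C7, N1 is doubly bonded to N3, and N3 is doubly bonded to N5, the free end. As drawn, N3 has the formal plus charge and N5 the formal minus charge. The tert-butyl group sits on the ring carbon bonded to the second ring nitrogen, so it stands on no reacting atom.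

Now the right side of the arrow. N5 is bonded to N8, and C7, N1, N3, N5 and N8 stand in one ring. That new ring has five members, and it shares a bond with the six-membered ring. In the reactant N8 has two bonded neighbours, C7 and the second ring nitrogen; in the product it has three, with N5 added. So N8-N5 forms, and no bond is drawn as breaking. Keep an eye as well on C7-N1, N3-N5 and C7-N8, which are bonds of the new ring.

Two conventions come next. Throughout, energies are given in electronic energy at B3LYP-D3(BJ)/def2-SVP in the gas phase, unless something else is named, and a barrier is counted from the minimum at the reactant end of the path. In the same way, by bond order is meant the Wiberg bond order in the IAO basis.

Now take the pair N8 and N5 on the computed path: 2% into the stretch of the path in which the bonds change, the electronic energy at B3LYP-D3(BJ)/def2-SVP in the gas phase stands at 14.2 kcal/mol above the minimum at the reactant end of the path; N8-N5 is 2.45 Å long (bond order 0.10).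

Where does the transition state lie? The transition state comes at 34% of the stretch of the path in which the bonds change.

How high does it stand? The computed climb is a 17.9 kcal/mol barrier in electronic energy above the minimum at the reactant end of the path at B3LYP-D3(BJ)/def2-SVP in the gas phase. Beside that figure stands an 18.4 kcal/mol barrier in electronic energy above the minimum at the reactant end of the path at ωB97M-V/def2-TZVP//B3LYP-D3(BJ)/def2-SVP in the gas phase.

How far has the bond change come at that transition state? Judged by how far the bond change has come at the transition state, 27% (under 40% early, over 60% late), the transition state is early; the per cent of the stretch says where it lies on the way, which is another measure. Along the path the bonds change in one stage.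

Now return to the pair N8 and N5 on the same path: 74% into the stretch of the path in which the bonds change, the electronic energy at B3LYP-D3(BJ)/def2-SVP in the gas phase stands at 10.9 kcal/mol above the minimum at the reactant end of the path; N8-N5 is 1.69 Å long (bond order 0.81). At 74% of that stretch the path is not yet at its end: the energy there lies 17.3 kcal/mol above the minimum at the product end of the path. The step as a whole has a reaction energy of -6.4 kcal/mol in electronic energy between the minima at the two ends of the path at B3LYP-D3(BJ)/def2-SVP in the gas phase.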